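How high is the barrier for this step, and how close do the two reacting carbons come at the transition state?

Let us begin with what the forecaster could see, and what it could not. It had the structures, the bonds that change, the level and the medium; it had no number of the calculation. Here is the reaction as drawn: `N1(C(=O)C=C)CCC[C@H](C1)n1nc(c2c1ncnc2N)-c1nnn(c1)-c1[c:7]([cH:4][cH:5]c(Br)c1)O.F[C:8](F)F>>C1N(CCC[C@H]1n1c2ncnc(c2c(-c2nnn(C3=[C:7](O)[C@@H:4]([CH:5]C(Br)=C3)[C:8](F)(F)F)c2)n1)N)C(C=C)=O`

What happens here is an attack of a small carbon radical on a ring carbon of a six-membered aromatic ring.

Read the structures slowly. C8 is the radical carbon and carries three fluorines. C4 carries a hydrogen and sits between C5 and C7 in the ring. C7 bears the hydroxyl group. In the product C4 carries both a hydrogen and the trifluoromethyl group. Between the two drawn sides, C4-C8 forms, while C5-C4 and C4-C7 each drop to a single bond.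

The forecaster reasoned that the trifluoromethyl radical is strongly electrophilic and seeks electron-rich sites. It thought that the hydroxyl group on C7 donates into the ring and activates C4. The forecaster judged the step strongly exothermic because a weak radical is traded for a strong carbon-carbon bond. The transition state should then be early, with a long forming bond and a ring that is hardly distorted. The forecaster reasoned that the entropy lost when two separate species combine would dominate the free energy barrier. The electronic part was expected to add the smaller share.

Now to what the calculation says. The measure is gas-phase free energy (Grimme's treatment of low modes, 1 atm and 298 K), from the isolated molecules. Both energies and geometries stem from OrbMol v2, which is a neural network potential.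

The energy balance of the step comes to a -9.8 kcal/mol reaction energy between the separate, relaxed molecules of the two sides. For the height you asked about, the calculation yields a barrier of 15.3 kcal/mol. The blind guess of 11.5 kcal/mol for the barrier lies 3.8 kcal/mol under the calculated value. The barrier belongs to a single starting conformer.

Next, look at the ring. C4 has two neighbours there, C5 and C7, and each bond can be compared across the three pictures. The optimised structures have C5-C4 of length 1.38 Å at the path's start and C4-C7 measuring 1.39 Å at the start of the path. Beside them stand C5-C4 measuring 1.41 Å in the transition structure and C4-C7 measuring 1.41 Å at the saddle. The third picture shows C5-C4 at 1.50 Å at the end of the path and C4-C7 measuring 1.50 Å at the product end, along with C4-C8 of length 1.54 Å at the end of the path.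

That leaves the distance from your question. Here the computed structure shows C4-C8 of length 2.21 Å in the transition structure. The guess of 2.38 Å for C4-C8 is 0.17 Å longer than the calculated value. The potential was fitted to ωB97M-V with def2-TZVPD. The energy of the separated reactants was raised by four tenths of a kcal/mol, to match DFT on related steps.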